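I start with the drawing. The reactant `COc1cccc([CH:6]2[CH2:3][C:7](=O)[CH2:1]2)c1` holds a four-membered ring with a ketone in it. C7 is the carbonyl carbon. C3 and C1 are the two methylene carbons, and each is bonded to C7. C6 is bonded to both of them, and it carries one hydrogen and a benzene ring. That benzene ring has a methoxy group in the meta position. Now I write the whole change with its labels: `COc1cccc([C@H:6]2[CH2:3][C:7](=O)[CH2:1]2)c1>>COc1cccc([CH:6]=[CH2:1])c1.O=[C:7]=[CH2:3]`. As drawn, from left to right, this step is a [2+2] cycloreversion of a cyclobutanone to a ketene and an alkene.

I go through the bonds one at a time. C3-C6 breaks. C1-C7 breaks. C3-C7 rises to a double bond, and that gives the ketene. C6-C1 rises to a double bond, and that gives the alkene with the benzene ring on it. So two bonds break and the ring is gone.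

There is one saddle point to think about, and I have several questions about it. How high is it? How far does its number move when I change the kind of energy? What happens when I keep the geometries and change the method? What does a solvent model do?

I fix my convention now: unless something else is named, an energy here is an electronic energy at ωB97M-V/def2-TZVP on geometries from B3LYP-D3(BJ)/def2-SVP in the gas phase, and a barrier is counted from the reactant at its lowest located minimum. On that footing, the step has a barrier of 49.7 kcal/mol in electronic energy above the reactant at its lowest located minimum at ωB97M-V/def2-TZVP//B3LYP-D3(BJ)/def2-SVP in the gas phase.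

I move through the kinds of energy one by one, and zero-point energy comes first. This correction brings a barrier of 47.6 kcal/mol in electronic energy with zero-point energy above the reactant at its lowest located minimum at ωB97M-V/def2-TZVP//B3LYP-D3(BJ)/def2-SVP in the gas phase. Enthalpy is next on my list. I write down a barrier of 47.8 kcal/mol in enthalpy above the reactant at its lowest located minimum at ωB97M-V/def2-TZVP//B3LYP-D3(BJ)/def2-SVP in the gas phase. Then I go to free energy, with every vibration treated as harmonic. Here I have a barrier of 48.1 kcal/mol in free energy (harmonic, 1 atm) above the reactant at its lowest located minimum at ωB97M-V/def2-TZVP//B3LYP-D3(BJ)/def2-SVP in the gas phase.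

The treatment after Grimme gives each vibration an entropy between that of a harmonic oscillator and that of a free rotor, closer to the rotor the softer the vibration, while zero-point energy and enthalpy stay harmonic. With that treatment I note a barrier of 47.6 kcal/mol in free energy (low modes after Grimme, 1 atm) above the reactant at its lowest located minimum at ωB97M-V/def2-TZVP//B3LYP-D3(BJ)/def2-SVP in the gas phase.

The standard state is the last thing to change here. For the harmonic treatment I record a barrier of 48.1 kcal/mol in free energy (harmonic, 1 M) above the reactant at its lowest located minimum at ωB97M-V/def2-TZVP//B3LYP-D3(BJ)/def2-SVP in the gas phase. For the Grimme treatment I record a barrier of 47.6 kcal/mol in free energy (low modes after Grimme, 1 M) above the reactant at its lowest located minimum at ωB97M-V/def2-TZVP//B3LYP-D3(BJ)/def2-SVP in the gas phase.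

I go back to the bare electronic energy and change the method. On the geometries optimised at B3LYP-D3(BJ)/def2-SVP, the saddle point's and those of the minima on both sides, the barrier in electronic energy above the reactant at its lowest located minimum in the gas phase comes to 40.5 kcal/mol at B3LYP-D3(BJ)/def2-SVP, 44.1 kcal/mol at PBE0-D3(BJ)/def2-TZVP, 52.4 kcal/mol at ωB97X-D/def2-SVP, 48.7 kcal/mol at ωB97X-D/def2-TZVP and 49.7 kcal/mol at ωB97M-V/def2-TZVP. I want each one measured against the method that made the geometries. First, in electronic energy in the gas phase, the change from B3LYP-D3(BJ)/def2-SVP to PBE0-D3(BJ)/def2-TZVP//B3LYP-D3(BJ)/def2-SVP raises the barrier, counted from the reactant at its lowest located minimum, by 3.7 kcal/mol. Next, in electronic energy in the gas phase, the change from B3LYP-D3(BJ)/def2-SVP to ωB97X-D/def2-SVP//B3LYP-D3(BJ)/def2-SVP raises the barrier, counted from the reactant at its lowest located minimum, by 11.9 kcal/mol. Then, in electronic energy in the gas phase, the change from B3LYP-D3(BJ)/def2-SVP to ωB97X-D/def2-TZVP//B3LYP-D3(BJ)/def2-SVP raises the barrier, counted from the reactant at its lowest located minimum, by 8.3 kcal/mol.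

The solvent models come last, and I take the four in turn. First, going from the gas phase to a conductor-like polarizable continuum model of acetonitrile at B3LYP-D3(BJ)/def2-SVP, in electronic energy, lowers the barrier, counted from the reactant at its lowest located minimum, by 2.9 kcal/mol. Next, going from the gas phase to the SMD (solvation model based on density) continuum model of acetonitrile at B3LYP-D3(BJ)/def2-SVP, in electronic energy, lowers the barrier, counted from the reactant at its lowest located minimum, by 1.6 kcal/mol. Then, going from the gas phase to a conductor-like polarizable continuum model of toluene at B3LYP-D3(BJ)/def2-SVP, in electronic energy, lowers the barrier, counted from the reactant at its lowest located minimum, by 1.5 kcal/mol. Finally, going from the gas phase to the SMD (solvation model based on density) continuum model of toluene at B3LYP-D3(BJ)/def2-SVP, in electronic energy, moves the barrier, counted from the reactant at its lowest located minimum, by 0.0 kcal/mol, which counts as about the same.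

Where does the step lead? With the geometry method alone, I find a reaction energy of 18.3 kcal/mol in electronic energy between the minima at the two ends of the path at B3LYP-D3(BJ)/def2-SVP in the gas phase. My reference method gives a reaction energy of 20.3 kcal/mol in electronic energy between the minima at the two ends of the path at ωB97M-V/def2-TZVP//B3LYP-D3(BJ)/def2-SVP in the gas phase.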